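Groups at the reacting atoms, read off `C/[N+:4]([CH2-:2])=[CH:6]/[C:9](C)=O.CO[CH:1]=[CH2:8]>>CO[C@H:1]1[C@@H:6]([C:9](C)=O)[N:4](C)[CH2:2][CH2:8]1`: on the left, C6 carries an acetyl group through C9 and one hydrogen, N4 carries a methyl group, and C2 is a methylene end with the formal negative charge. As drawn, from left to right, this step is a 1,3-dipolar cycloaddition of an azomethine ylide to an alkene. The ylide's three-atom chain runs C2, N4, C6, with the formal positive charge on N4 and a double bond from N4 to C6. Its partner is methyl vinyl ether, a two-carbon alkene: C1 bears the methoxy group and one hydrogen, and C8 is the methylene end. The product side holds one molecule, a pyrrolidine, with a five-membered ring of C1, C6, N4, C2 and C8. Two bonds form, C6-C1 and C2-C8. The new C6-C1 bond puts the carbon with the acetyl group next to the carbon with the methoxy group, and the new C2-C8 bond joins the two methylene carbons. C1-C8 drops to a single bond. N4 ends up with three single bonds, to its methyl group, C2 and C6, and neither N4 nor C2 has a formal charge. C1 and C6 are drawn as stereocentres with defined configuration. The geometries come from B3LYP-D3(BJ)/def2-SVP and stay the same at both levels; by reaction energy is meant the difference between the separate, relaxed molecules of the two sides; all energies are electronic energies in the gas phase. This step's reaction energy reads -48.3 kcal/mol at B3LYP-D3(BJ)/def2-SVP and -53.4 kcal/mol at ωB97M-V/def2-TZVP: the reaction energy shifts by -5.1 kcal/mol. For this class (449 counted steps), the shift has its median at -6.9 kcal/mol; -8.5 kcal/mol to -5.0 kcal/mol holds eight of ten; among those counted, this step lies inside that span. Given a further step of the class, its reaction energy at B3LYP-D3(BJ)/def2-SVP less 6.9 kcal/mol stands for the one at ωB97M-V/def2-TZVP, usually to within 1.9 kcal/mol (how far the span above reaches from its median); what the margin covers is the shift's spread among the counted steps, not the error of either level. On this step: -48.3 kcal/mol less 6.9 kcal/mol gives -55.2 kcal/mol; the value computed at ωB97M-V/def2-TZVP is -53.4 kcal/mol, a gap of 1.8 kcal/mol, inside the margin.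

How often such an estimate holds was counted on some computed cases of the class; for further cases it may hold less often.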